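`[Pd+:5]<-1([CH2:4][CH2:6]c2cnc(C(=O)OC(C)(C)c3ccccc3)cn2)<-[n:3]2ccccc2-c2cccc[n:2]12`

Both sides of the step keep the same skeleton: N2 and N3 stay on Pd5, each within its own six-membered ring, and the carbon-carbon bond between those rings completes a five-membered ring with the metal. C6 also keeps its six-membered ring with two ring nitrogen atoms, whose ester ends in a tertiary carbon bearing two methyl groups and a phenyl ring. The step is drawn as `[Pd+:5]<-1([CH2:4][CH2:6]c2cnc(C(=O)OC(C)(C)c3ccccc3)cn2)<-[n:3]2ccccc2-c2cccc[n:2]12>>[PdH+:5]<-1<-2(<-[CH:6](c3cnc(C(=O)OC(C)(c4ccccc4)C)cn3)=[CH2:4]1)<-[n:2]1c(-c3[n:3]2cccc3)cccc1`. The step is a beta-hydride elimination at cationic palladium. The drawing gives C4 as a methylene carbon bonded to Pd5 and C6 as its neighbour, carrying H6 and the ring. Which atoms move? In the drawing Pd5-H6 forms while C6-H6 breaks; C6 joins Pd5 as part of the bound alkene. OrbMol v2 (a neural network potential) produced the energies and structures. What sits on the metal before the hydrogen travels? The ligands on Pd5 at the start include bipyridine. At the start H6 and C6 are held by Pd5 in an agostic contact, which the drawing omits. Which atoms face each other across the metal? At the start C4 stands across Pd5 from N2, at the end the former H6 from N3; forms with the ligands rearranged were left out. The shape is read at three points along the step. How far has the hydrogen travelled at the top of the barrier, and how far from the metal does it end? C6-H6 is 1.23 Å in the starting form and 1.72 Å at the top of the barrier. Pd5-H6 moves from 1.54 Å at the top of the barrier to 1.51 Å in the final form. What happens to the carbon pair meanwhile? In the starting form Pd5-C6 is 2.26 Å, at the top of the barrier 2.23 Å. At the top of the barrier Pd5-C4 measures 2.09 Å; it is 1.99 Å in the starting form and 2.19 Å in the final form. In the starting form C4-C6 is 1.48 Å, at the top of the barrier 1.40 Å, in the final form 1.37 Å. Do the nitrogen atoms of the chelate respond as well? At the top of the barrier Pd5-N3 comes to 2.14 Å; it is 2.07 Å in the starting form and 2.19 Å in the final form. Pd5-N2 is 2.14 Å in the starting form, 2.09 Å at the top of the barrier and 2.07 Å in the final form. OrbMol v2 aims to copy ωB97M-V/def2-TZVPD; a small network trained at this level on like steps corrected its electronic energies. What lies outside the model? The system is a singly charged cation, taken without a counterion. The electronic energies include no zero-point energy, and a hydrogen moves in this step. How much does the step cost, and where does it end? The measure is gas-phase electronic energy, from the starting form. The path to the top passes over a 4.3 kcal/mol barrier. The barrier is that of a single initial conformer. The step ends 1.1 kcal/mol above its start. This is a single step of the cycle, from a complex treated as formed.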